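In `C[C:3](=[O:4])[N-:5][N+:9]#[C:8]c1ccccc1F>>C[c:3]1[o:4][c:8](-c2ccccc2F)[n:9][n:5]1` the bond to be made is C8-O4, and three bonds already present change order: C3-O4 drops to a single bond, N5-C3 rises to a double bond, and C8-N9 drops to a double bond. As drawn, from left to right, this step is a ring closure of an N-acyl nitrile imine to a 1,3,4-oxadiazole. The reactant is a neutral molecule that carries two opposite formal charges on neighbouring atoms: N5 bears the negative charge and N9 the positive one. Its reacting part is an open chain of five atoms, running O4, C3, N5, N9, C8. C3 is the carbon of an acetyl group, and it holds the carbonyl oxygen O4, a methyl group and N5. At the other end of the chain, C8 is triply bonded to N9 and carries a phenyl ring with a fluorine on the ring carbon next to the point of attachment. The two ends of the chain are O4 and C8, and the new bond joins them. One molecule gives one molecule: nothing leaves, nothing is added, and no hydrogen changes its place. The methyl group stays on C3, the fluorophenyl group stays on C8, and the nitrogen-nitrogen bond remains in place. What is new in the product is a five-membered ring of one oxygen, two nitrogens and two carbons, free of formal charges, in which O4 is bound to both C3 and C8. The geometries come from B3LYP-D3(BJ)/def2-SVP; the barriers, electronic energies in the gas phase, count from the reactant at its lowest located minimum. Between B3LYP-D3(BJ)/def2-SVP and B3LYP-D3(BJ)/def2-TZVP this step's barrier moves by -0.2 kcal/mol: from 6.3 kcal/mol to 6.1 kcal/mol. Among the 97 steps of its class computed alike the median move is -0.2 kcal/mol; between -0.9 kcal/mol and -0.1 kcal/mol lie eight of ten: this step lies inside that span. A small median move, -0.2 kcal/mol: what counts on a next step of this class computed alike is the allowance, 0.7 kcal/mol around the barrier at B3LYP-D3(BJ)/def2-SVP with the median added: it held in eight of ten or more of these steps. For this step too the sum came within the allowance: 6.1 kcal/mol, 0.0 kcal/mol from its barrier at B3LYP-D3(BJ)/def2-TZVP; with nothing added the two barriers lie 0.2 kcal/mol apart; this step is itself among the 97 steps counted.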